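Let us start at the board with what is drawn: `C[C:1]#[CH:8].C[S:9][OH:3]>>C[C:1](=[CH2:8])[S@:9](C)=[O:3]`. On the left, C1 of the alkyne carries a methyl group, and C8 at the other end carries its one hydrogen. In the partner, S9 carries a methyl group and O3, and O3 carries H3. On the right, S9 stands on C1 beside that methyl group, and the former H3 stands on C8, which is now a methylene end. Two bonds form, C8-H3 and C1-S9, and O3-H3 breaks; the triple bond on the left stands as a double bond on the right, and S9-O3 rises from a single to a double bond.

As drawn, from left to right, this step is a syn addition of a sulfenic acid to an alkyne over five centres, giving the vinyl sulfoxide.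

We have one saddle point for this step. It and the minima on both sides are optimised at B3LYP-D3(BJ)/def2-SVP in the gas phase, and every other level we use is a single point on those geometries. How high does the saddle point stand above the separated molecules? And how far does that number differ from one level to the next? Energies are given in electronic energy at B3LYP-D3(BJ)/def2-SVP in the gas phase, unless something else is named, and a barrier is counted from the separated molecules. Written out on one line, the barrier in electronic energy above the separated molecules in the gas phase, always with the saddle point and the minima on both sides as optimised at B3LYP-D3(BJ)/def2-SVP, comes to 8.0 kcal/mol at B3LYP-D3(BJ)/def2-SVP, 13.6 kcal/mol at B3LYP/def2-SVP, 16.6 kcal/mol at M06-2X/6-311+G(d,p), 5.5 kcal/mol at PBE0-D3(BJ)/def2-SVP, 6.1 kcal/mol at PBE0-D3(BJ)/def2-TZVP and 13.0 kcal/mol at ωB97X-D/def2-SVP.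

Now the two ends of the path, the separate molecules on the left and on the right. We write down a reaction energy of -25.2 kcal/mol between the separate, relaxed molecules of the two sides, in electronic energy at B3LYP-D3(BJ)/def2-SVP in the gas phase. Beside it goes a reaction energy of -19.1 kcal/mol between the separate, relaxed molecules of the two sides, in electronic energy at B3LYP/def2-SVP//B3LYP-D3(BJ)/def2-SVP in the gas phase. The third line on the board holds a reaction energy of -29.5 kcal/mol between the separate, relaxed molecules of the two sides, in electronic energy at PBE0-D3(BJ)/def2-SVP//B3LYP-D3(BJ)/def2-SVP in the gas phase. Under that comes a reaction energy of -36.6 kcal/mol between the separate, relaxed molecules of the two sides, in electronic energy at PBE0-D3(BJ)/def2-TZVP//B3LYP-D3(BJ)/def2-SVP in the gas phase. The next line holds a reaction energy of -24.0 kcal/mol between the separate, relaxed molecules of the two sides, in electronic energy at ωB97X-D/def2-SVP//B3LYP-D3(BJ)/def2-SVP in the gas phase. The final line carries a reaction energy of -19.6 kcal/mol between the separate, relaxed molecules of the two sides, in electronic energy at M06-2X/6-311+G(d,p)//B3LYP-D3(BJ)/def2-SVP in the gas phase.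

Back to the barriers, then. How far does each one stand from the barrier at the level of the geometry? We take the levels in the same order as on the board. Set against B3LYP-D3(BJ)/def2-SVP, B3LYP/def2-SVP//B3LYP-D3(BJ)/def2-SVP raises the barrier, counted from the separated molecules, by 5.6 kcal/mol, both in electronic energy in the gas phase. Second on our list, set against B3LYP-D3(BJ)/def2-SVP, PBE0-D3(BJ)/def2-SVP//B3LYP-D3(BJ)/def2-SVP lowers the barrier, counted from the separated molecules, by 2.5 kcal/mol, both in electronic energy in the gas phase. Third, set against B3LYP-D3(BJ)/def2-SVP, PBE0-D3(BJ)/def2-TZVP//B3LYP-D3(BJ)/def2-SVP lowers the barrier, counted from the separated molecules, by 1.9 kcal/mol, both in electronic energy in the gas phase. Fourth, set against B3LYP-D3(BJ)/def2-SVP, ωB97X-D/def2-SVP//B3LYP-D3(BJ)/def2-SVP raises the barrier, counted from the separated molecules, by 5.0 kcal/mol, both in electronic energy in the gas phase. That leaves one name on the board: set against B3LYP-D3(BJ)/def2-SVP, M06-2X/6-311+G(d,p)//B3LYP-D3(BJ)/def2-SVP raises the barrier, counted from the separated molecules, by 8.6 kcal/mol, both in electronic energy in the gas phase. Outside that comparison, ωB97M-V/def2-TZVP, which benchmarks usually find more accurate, gives this step a barrier of 13.8 kcal/mol and a reaction energy of -30.0 kcal/mol on the same geometries.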